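`C[Si](C)(C)[C:6]1=[CH:5][C:8](=O)[C@H:4]1C#N`

Which bonds among C4, C5, C6 and C8 have to be made and broken in `C[Si](C)(C)[C:6]1=[CH:5][C:8](=O)[C@H:4]1C#N>>C[Si](C)(C)/[C:6]([CH:5]=[C:8]=O)=[CH:4]\C#N`?

As drawn, from left to right, this step is an electrocyclic ring opening of a cyclobutenone to a vinylketene.

What does the reactant hold at these four atoms? They make up a four-membered ring. C8 is the ring's carbonyl carbon, doubly bonded to its oxygen and singly bonded to C4 and C5. C5 carries a hydrogen and is doubly bonded to C6. C6 bears a trimethylsilyl group, whose silicon carries three methyl groups, and it is singly bonded to C4. C4 is the ring's stereocentre and bears a hydrogen and a cyano group.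

Which bonds change? C8-C4 breaks, so the ring opens. No bond forms between atoms that were unbonded in the reactant. C5-C6 drops to a single bond. C8-C5 rises to a double bond. C6-C4 rises to a double bond.

Which bonds stay as they are? The carbon-oxygen double bond at C8 stands on both sides of the reaction. The silicon stays on C6, the cyano group stays on C4, and the hydrogens stay on C4 and C5.

What is new in the product? It is an open chain with a ketene unit, in which C8 has double bonds to oxygen and to C5. C4 is no longer a stereocentre and is now an alkene carbon. As drawn, the cyano group and the trimethylsilyl group stand on the same side of the C6-C4 double bond.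

Barriers from the minimum at the reactant end of the path, in electronic energy, in the gas phase, on geometries optimised at B3LYP-D3(BJ)/def2-SVP. This step's barrier reads 17.9 kcal/mol at B3LYP-D3(BJ)/def2-SVP and 16.9 kcal/mol at B3LYP-D3(BJ)/def2-TZVP, a move by -1.0 kcal/mol. For that change the class's median is -1.4 kcal/mol over 95 steps computed alike; eight of ten lie between -1.9 kcal/mol and -1.1 kcal/mol; this step lies over the upper end of that span. Add the class's median to a barrier at B3LYP-D3(BJ)/def2-SVP: in eight of ten or more of these steps the sum lay within 0.5 kcal/mol of the barrier at B3LYP-D3(BJ)/def2-TZVP; on a next step of the class allow for as much. On this step itself 17.9 kcal/mol with the median added gives 16.5 kcal/mol, 0.4 kcal/mol from the 16.9 kcal/mol at B3LYP-D3(BJ)/def2-TZVP: within that allowance; that allowance is the span's longer side: a step can lie beyond the nearer end of the span and within the allowance; taken as it is, the barrier at B3LYP-D3(BJ)/def2-SVP misses that at B3LYP-D3(BJ)/def2-TZVP by 1.0 kcal/mol; this step is itself among the 95 steps counted.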